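`C/[N:7]=[N+:5](\C)[N-:6]C.FC(F)(F)[C:3]#[CH:2]`

Begin with the ring of five atoms in which the bonds change: N7, N5 and N6 come from `C/[N:7]=[N+:5](\C)[N-:6]C`, and C2 and C3 from the alkyne. Can you see it on the board? Two bonds form, N7-C2 and N6-C3, and that closes the ring.

Now, what have we changed? One group, and it stands on C3. In one member C3 carries the trifluoromethyl group, as in `[CH:2]#[C:3]C(F)(F)F`; in the other it carries the difluoromethyl group, as in `[CH:2]#[C:3]C(F)F`. One fluorine has given way to a hydrogen, and nothing else differs. Notice where that puts the change: directly on an atom that gains a bond, while C2 at the other end of the alkyne carries only its hydrogen. So you have two open questions. What happens to the barrier? And what happens at the transition state?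

Before any energy, the convention: barriers are counted from the separated molecules; unless something else is named they are given in electronic energy, in the gas phase, at ωB97M-V/def2-TZVP//B3LYP-D3(BJ)/def2-SVP. Take the barrier, then. In the calculation, from the trifluoromethyl member to the difluoromethyl member the barrier in electronic energy above the separated molecules at ωB97M-V/def2-TZVP//B3LYP-D3(BJ)/def2-SVP in the gas phase goes up by 1.9 kcal/mol, from 19.2 kcal/mol to 21.1 kcal/mol.

Next, open up each transition state, and judge for yourself what you see. For the numbers that follow, the bond orders are of Wiberg's kind, in the IAO basis and the charges are IAO charges, at B3LYP-D3(BJ)/def2-SVP. Where do the two saddle points stand on the path? The transition state is early in both members.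

Take N6-C3 on the atom that bears the group, then N7-C2 at the other end of the ring. How far has each bond come in the two members? And what charges sit on N6, N7 and C2? The two members are about the same in the share of its change in bond order that N7-C2 has made, the share of its change in bond order that N6-C3 has made, the charge on N7, the charge on N6 and the charge on C2, all at the transition state.

That leaves the atom carrying the group. What charge does C3 have? At the two saddle points, the charge on C3 at the transition state of the trifluoromethyl member, -0.14 e, is more negative than that at the transition state of the difluoromethyl member, -0.11 e.

Where does the step end? You arrive at the five-membered rings of `CN1C=C(C(F)(F)F)N(C)N1C` and `CN1C=C(C(F)F)N(C)N1C`. Computed over the whole step, the reaction energy in electronic energy between the separate, relaxed molecules of the two sides at ωB97M-V/def2-TZVP//B3LYP-D3(BJ)/def2-SVP in the gas phase for the trifluoromethyl member, -60.1 kcal/mol, is lower than that for the difluoromethyl member, -58.4 kcal/mol.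

Last, go back to the level at which the geometries were optimised, and compare for yourself. The calculation there finds that the barrier in electronic energy above the separated molecules at B3LYP-D3(BJ)/def2-SVP in the gas phase for the trifluoromethyl member, 14.3 kcal/mol, is lower than that for the difluoromethyl member, 15.9 kcal/mol.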